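The reactant `C[C:2]1(N)[CH:8]=[N:9][CH:4]=[CH:1]1` is a five-membered ring that holds one nitrogen atom. C2 is its only saturated ring atom; it carries a methyl group and an amino group and is bonded to C8 on one side and to C1 on the other. C8 is doubly bonded to N9, N9 is singly bonded to C4, and C4 is doubly bonded to C1. In the product `C/[C:2](N)=[CH:1]\[CH:4]=[N+:9]=[CH-:8]` the ring is open. C2-C8 breaks. C2-C1 rises to a double bond, C1-C4 drops to a single bond, and C4-N9 rises to a double bond. As drawn, the open chain ends in C8 with a formal negative charge, next to N9 with a formal positive charge, while the methyl and amino groups remain on C2, now an alkene carbon.

From these structures alone, the forecaster reasoned that the open dipole should be much less stable than the closed ring. It reasoned that the lone pair of the amino group could push electron density toward the growing double bond at C2, and that this push should ease the cleavage. The forecaster concluded that the cost of making a high-lying dipole would remain, and it guessed its barrier on those grounds. The forecaster argued that a product well above the reactant should give a late transition state. It pictured bond breaking and the shift of the double bonds as one continuous motion, so the path was expected to run in one stage.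

Two conventions come ahead of the numbers. On the energies, what follows is electronic energy at B3LYP-D3(BJ)/def2-SVP in the gas phase wherever nothing else is named, with each barrier counted from the minimum at the reactant end of the path. On the electronic descriptors, the charges are IAO charges and the bond orders are of Wiberg's kind, in the IAO basis.

The bond to watch along the path is the one that joins the saturated carbon to the imine carbon. Near the reactant end, at 2% of the stretch of the path in which the bonds change the electronic energy at B3LYP-D3(BJ)/def2-SVP in the gas phase is 10.1 kcal/mol above the minimum at the reactant end of the path, with C2-C8 at 1.61 Å (bond order 0.91). The next thing to look at is the same bond in the middle of the stretch, where at 50% of that stretch the energy is 39.4 kcal/mol, with C2-C8 at 2.21 Å (bond order 0.52).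

Where along this stretch does the top of the path lie? In the calculation, the transition state lies at 76% of the stretch of the path in which the bonds change. On its position: the blind forecast that the transition state would be late holds: judged by how far the bond changes have come, the transition state is late. The forecast that the path would run in one stage holds: along the path the bonds change in one stage.

There remains the height of the climb. The path's own top corresponds to a barrier of 45.0 kcal/mol in electronic energy above the minimum at the reactant end of the path at B3LYP-D3(BJ)/def2-SVP in the gas phase. A single-point evaluation on the same geometries yields a barrier of 53.7 kcal/mol in electronic energy above the minimum at the reactant end of the path at ωB97M-V/def2-TZVP//B3LYP-D3(BJ)/def2-SVP in the gas phase. As to the height, the blind forecast of 34.0 kcal/mol for the barrier in electronic energy above the minimum at the reactant end of the path at B3LYP-D3(BJ)/def2-SVP in the gas phase lies 11.0 kcal/mol under the calculated value.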